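Read off the drawing first. `[CH2:9]=[CH:3][CH2:8][O:5][C:1]#[N:4]` is an allyl group hung on oxygen: the methylene C8 carries O5, O5 carries the cyano carbon C1, and C1 is triply bonded to N4. At the other end of the allyl unit sits C9, a bare methylene terminus joined to C3 by the double bond. The product `[CH2:9]([CH:3]=[CH2:8])[N:4]=[C:1]=[O:5]` has the allyl group on nitrogen and a cumulated chain from N4 through C1 to O5.

To get from one drawing to the other, N4-C9 forms and O5-C8 breaks. C8-C3 rises to a double bond, and C3-C9 drops to a single bond. C1-O5 rises to a double bond, and C1-N4 drops from a triple to a double bond. The reacting atoms C9, C3, C8, O5, C1 and N4 make up a ring of six atoms at the transition state.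

How high should the climb be? The forecaster reasoned that the unsubstituted C9 terminus would put nothing in the way of the new bond. It thought that the lone pair on N4 should reach C9 easily, with the linear cyano group expected to bend at small cost. The forecaster argued that the cumulated product should be much the more stable isomer, and that this pull should also bring the barrier below that of an ordinary allyl vinyl ether shift. The forecaster held that the alkene would end up as terminal as it began, so that the energy released should come almost wholly from the change at the cyanate group.

A convention comes before any energy: unless something else is named, an energy here is an electronic energy at ωB97M-V/def2-TZVP on geometries from B3LYP-D3(BJ)/def2-SVP in the gas phase, and a barrier is counted from the reactant at its lowest located minimum. For this step the calculation gives a barrier of 19.5 kcal/mol in electronic energy above the reactant at its lowest located minimum at ωB97M-V/def2-TZVP//B3LYP-D3(BJ)/def2-SVP in the gas phase. On the height of the climb, the blind forecast of 22.0 kcal/mol for the barrier in electronic energy above the reactant at its lowest located minimum at ωB97M-V/def2-TZVP//B3LYP-D3(BJ)/def2-SVP in the gas phase came out 2.5 kcal/mol too high.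

The starting point of the count can also be the end of the path itself, and from there the calculation gives a barrier of 19.5 kcal/mol in electronic energy above the minimum at the reactant end of the path at ωB97M-V/def2-TZVP//B3LYP-D3(BJ)/def2-SVP in the gas phase.

Next comes the choice of method on one fixed geometry. According to the calculation, the same saddle point gives a barrier in electronic energy above the reactant at its lowest located minimum in the gas phase of 15.6 kcal/mol at B3LYP-D3(BJ)/def2-SVP, 24.5 kcal/mol at M06-2X/def2-SVP, 22.3 kcal/mol at ωB97M-V/def2-SVP, 19.6 kcal/mol at ωB97X-D/def2-TZVP and 19.5 kcal/mol at ωB97M-V/def2-TZVP. Against the geometry's own method, going from B3LYP-D3(BJ)/def2-SVP to M06-2X/def2-SVP//B3LYP-D3(BJ)/def2-SVP, in electronic energy in the gas phase, raises the barrier by 8.9 kcal/mol. Likewise, going from B3LYP-D3(BJ)/def2-SVP to ωB97M-V/def2-SVP//B3LYP-D3(BJ)/def2-SVP, in electronic energy in the gas phase, raises the barrier by 6.7 kcal/mol. With the third alternative, going from B3LYP-D3(BJ)/def2-SVP to ωB97X-D/def2-TZVP//B3LYP-D3(BJ)/def2-SVP, in electronic energy in the gas phase, raises the barrier by 4.0 kcal/mol.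

That leaves the energy difference between the two isomers, for which the calculation gives a reaction energy of -26.6 kcal/mol in electronic energy between the separate, relaxed molecules of the two sides at ωB97M-V/def2-TZVP//B3LYP-D3(BJ)/def2-SVP in the gas phase. On that quantity, the blind forecast of -20.0 kcal/mol for the reaction energy in electronic energy between the separate, relaxed molecules of the two sides at ωB97M-V/def2-TZVP//B3LYP-D3(BJ)/def2-SVP in the gas phase came out 6.6 kcal/mol too high.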